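A: The forecaster could see the drawn structures, the list of bonds that change, and the method. It could see no energy, no distance and no bond order. The reactant is `C[C@H]1[CH2:5][C@H:4]1[CH2:9][C:7]#[CH:3]`, a cyclopropane that carries a methyl group and a propargyl side chain.

B: And what do the drawn structures demand?

A: H5 moves from the ring carbon to the alkyne end. C5-H5 breaks, C3-H5 forms, and the exocyclic C4-C9 breaks. The fragments are `CC1C=C1` and `C=C=C`. The reacting atoms close a ring of six.

B: What did the forecaster think of the energetics?

A: The forecaster reasoned that placing a double bond inside a three-membered ring should cost energy. It expected the products to lie high above the reactant. The methyl group was thought to be a spectator.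

B: How did that lead to a geometry?

A: The forecaster inferred that such costly products should make the transition state product-like. It expected C4-C9 to be stretched a good way and H5 to sit past the midpoint toward C3. It guessed a lengthened C5-H5 on those grounds.

B: And the height of the barrier?

A: The forecaster argued that plain hydrocarbon fragmentations of this type should already be demanding. It expected the cyclopropene to push the figure up somewhat. It thought that the stability of the allene and relief of eclipsing would give part of that back.

B: Now the calculation. What does the saddle point look like?

A: The geometry search yields 1.21 Å for C3-H5 and 1.65 Å for C5-H5 and 2.17 Å for C4-C9 at the transition state. For reference, the calculation gives a C5-H5 distance of 1.09 Å at the reactant end of the path and a C4-C9 distance of 1.53 Å. On the two bonds to hydrogen, C3-H5 at the transition state, 1.21 Å, is shorter than C5-H5, 1.65 Å.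

B: Lengths are one yardstick. What about the bonding itself?

A: A convention comes in here: charges are IAO charges and bond orders are Wiberg bond orders in the IAO basis, at B3LYP-D3(BJ)/def2-SVP. The calculation gives a bond order of 0.66 for C3-H5 at the transition state and a bond order of 0.25 for C5-H5. As for the hydrogen transfer, at the transition state, C5-H5 and C3-H5 are about equally far along.

B: And the carbon-carbon cleavage?

A: The calculation finds that C4-C9 has made 63% of its change in bond order at the transition state. Over the set, the three forming and breaking bonds have made 69% of their change in bond order on average.

B: Does charge build up on the moving hydrogen?

A: The calculation puts a charge of 0.14 e on H5 at the reactant end of the path and a charge of 0.15 e on H5 at the transition state.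

B: Which motion carries the system over the top?

A: The saddle point has a single imaginary frequency of 647i cm-1. Within that mode, of the stretching of the three forming and breaking bonds in the imaginary mode, C5-H5 makes up 66%. As for the course of the reaction, the path has a single stage.

B: Then the energies. On what footing?

A: The convention is this: what follows is electronic energy at ωB97M-V/def2-TZVP on geometries from B3LYP-D3(BJ)/def2-SVP in the gas phase wherever nothing else is named, with each barrier counted from the minimum at the reactant end of the path. The calculation gives a 74.2 kcal/mol barrier in electronic energy above the minimum at the reactant end of the path at ωB97M-V/def2-TZVP//B3LYP-D3(BJ)/def2-SVP in the gas phase.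

B: And the far side of the path?

A: There the calculation gives a reaction energy of 45.7 kcal/mol in electronic energy between the minima at the two ends of the path at ωB97M-V/def2-TZVP//B3LYP-D3(BJ)/def2-SVP in the gas phase.

B: Take the guesses one at a time. The barrier?

A: On the height: the blind forecast of 60.0 kcal/mol for the barrier in electronic energy above the minimum at the reactant end of the path at ωB97M-V/def2-TZVP//B3LYP-D3(BJ)/def2-SVP in the gas phase came out 14.2 kcal/mol too low.

B: The character of the saddle point?

A: On its position along the path: the blind forecast that the transition state would be late holds: this is a late transition state.

B: The bond from the ring carbon to hydrogen?

A: On that distance: the blind forecast of 1.48 Å for C5-H5 at the transition state came out 0.17 Å too short.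

B: And the exocyclic bond?

A: On that distance: the forecast of 2.20 Å for C4-C9 came out 0.03 Å too long, which counts as a hit.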